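`O=c1o[cH:6][cH:9][cH:3][c:7]1Cl.[CH:5]#[CH:4]>>O=C1O[C@@H:6]2[CH:9]=[CH:3][C@@:7]1(Cl)[CH:5]=[CH:4]2`

`O=c1o[cH:6][cH:9][cH:3][c:7]1Cl.c1coc([C:4]#[CH:5])n1>>O=C1O[C@H:6]2[CH:9]=[CH:3][C@:7]1(Cl)[CH:5]=[C:4]2c1ncco1`

Each of the two reactions drawn here, read from left to right, is a Diels-Alder reaction of a 2-pyrone with an alkyne.

The hydrogen member and the oxazol-2-yl member share one diene partner, a pyrone that carries chlorine. This pyrone is a six-membered ring of five carbons and one oxygen, with a lactone carbonyl in the ring. Going round from the ring oxygen, the next atoms are C6, C9, C3 and C7; C7 bears the chlorine and is bonded to the carbonyl carbon. The alkyne of the hydrogen member is ethyne, with one hydrogen on each of C5 and C4. The alkyne of the oxazol-2-yl member has one hydrogen on C5 and an oxazole ring on C4. An oxazole is a five-membered ring of three carbons, one oxygen and one nitrogen, and here it is joined through the carbon between its two heteroatoms. The oxazol-2-yl group is the one change, and it sits on C4, an atom that gains a bond in the reaction. In each member two bonds form, C7-C5 and C6-C4, and no bond breaks. C3-C9 rises to a double bond, C7-C3 and C9-C6 each drop to a single bond, and C5-C4 is a triple bond in the alkyne and a double bond in the product. Each product is a bicyclic lactone with C6 and C7 as bridgeheads, linked by three two-atom bridges: the lactone unit, C3-C9 and C5-C4. In the product of the oxazol-2-yl member, the oxazole ring stands on the alkene carbon C4, which is bonded to the bridgehead C6.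

The kind of energy and the level stay the same throughout: electronic energy, at B3LYP-D3(BJ)/def2-SVP; no lower barrier is named where the two lie within 1.0 kcal/mol; the energies in both media rest on the geometries optimised in the gas phase; either member's barrier starts from the separated molecules. In the gas phase the calculation gives 17.9 kcal/mol for the hydrogen member and 13.4 kcal/mol for the oxazol-2-yl member; the gap is 4.5 kcal/mol, and the lower barrier is the oxazol-2-yl member's. In a conductor-like polarizable continuum model of acetonitrile the barrier is 19.2 kcal/mol for the hydrogen member and 16.7 kcal/mol for the oxazol-2-yl member; the gap is 2.5 kcal/mol, and the lower barrier is the oxazol-2-yl member's. Between the gas phase and the conductor-like model of acetonitrile the two barriers move by +1.3 kcal/mol (the hydrogen member) and +3.3 kcal/mol (the oxazol-2-yl member); the oxazol-2-yl member's barrier less the hydrogen member's makes a gap of -4.5 kcal/mol before the change and of -2.5 kcal/mol after, a move of 2.0 kcal/mol. With 533 pairs of 315 reactions of this class counted, a gap moves by 0.5 kcal/mol in the median where a barrier moves by 1.2 kcal/mol (sizes alone), and by 0.9 kcal/mol or less in eight pairs of ten; of the 344 pairs whose gap is called in the gas phase, the order in the conductor-like model of acetonitrile is the same in 308, the reverse in none and too close to call in 36; the count takes in this pair too. Turning to a further pair of the class, the gap in the conductor-like model of acetonitrile is estimated as the gap in the gas phase, plus or minus 0.9 kcal/mol in eight cases of ten; against a gap's 0.5 kcal/mol, a barrier's own median move is 1.2 kcal/mol: twice as much or more; these numbers leave aside how near the continuum model comes to the truth. Worked on this pair: a move of 2.0 kcal/mol, beyond the allowance of 0.9 kcal/mol; the order of the two holds, with the oxazol-2-yl member the lower in the gas phase as in the conductor-like model of acetonitrile.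

How often such an estimate holds was counted on some computed cases of the class; for further cases it may hold less often.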